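`COC(=O)Oc1ccc[c:3]([O:9]/[C:5](C)=[N:4]/C)c1`

Notes to self: one step, several levels.

C3 is a carbon of a benzene ring, and it carries O9. O9 is bonded to C5, which bears a methyl group and is double-bonded to N4. N4 bears a methyl group of its own. Meta to C3 on the same ring sits a methyl carbonate group, drawn unchanged on both sides.

The step as drawn: `COC(=O)Oc1ccc[c:3]([O:9]/[C:5](C)=[N:4]/C)c1>>COC(=O)Oc1ccc[c:3]([N:4](C)[C:5](C)=[O:9])c1`.

As drawn, from left to right, this step is a Chapman rearrangement.

Reading the two sides against each other: C3-N4 forms and C3-O9 breaks. O9-C5 rises to a double bond, and C5-N4 drops to a single bond. So N4 ends up carrying three carbons: C3, C5 and its methyl group, and O9 ends up bonded to C5 alone.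

The saddle point and the minima on both sides were optimised at B3LYP-D3(BJ)/def2-SVP in the gas phase. Every other level below is a single point on those structures.

Open questions for this step: how high does the saddle point stand above the reactant, how much energy separates the two sides, and how far apart do the barriers lie from level to level?

What follows is electronic energy at B3LYP-D3(BJ)/def2-SVP in the gas phase wherever nothing else is named, with each barrier counted from the reactant at its lowest located minimum.

For the saddle point, the calculation finds a barrier in electronic energy above the reactant at its lowest located minimum at B3LYP-D3(BJ)/def2-SVP in the gas phase that comes to 39.5 kcal/mol. The two sides of the step are separated by a reaction energy of -22.1 kcal/mol in electronic energy between the separate, relaxed molecules of the two sides at B3LYP-D3(BJ)/def2-SVP in the gas phase.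

Now the single points, starting with the one that changes both functional and basis set. What do they say about the same saddle point? Here the step has a barrier in electronic energy above the reactant at its lowest located minimum at M06-2X/6-311+G(d,p)//B3LYP-D3(BJ)/def2-SVP in the gas phase that comes to 41.0 kcal/mol. For the two sides there is a reaction energy of -21.7 kcal/mol in electronic energy between the separate, relaxed molecules of the two sides at M06-2X/6-311+G(d,p)//B3LYP-D3(BJ)/def2-SVP in the gas phase. Set against B3LYP-D3(BJ)/def2-SVP, M06-2X/6-311+G(d,p)//B3LYP-D3(BJ)/def2-SVP raises the barrier, counted from the reactant at its lowest located minimum, by 1.5 kcal/mol, both in electronic energy in the gas phase.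

The last single point stays with that functional and swaps the basis set. Which numbers come with it? The saddle point comes out with a barrier in electronic energy above the reactant at its lowest located minimum at M06-2X/6-31G(d)//B3LYP-D3(BJ)/def2-SVP in the gas phase that comes to 42.6 kcal/mol. The two sides stand at a reaction energy of -20.2 kcal/mol in electronic energy between the separate, relaxed molecules of the two sides at M06-2X/6-31G(d)//B3LYP-D3(BJ)/def2-SVP in the gas phase. Set against B3LYP-D3(BJ)/def2-SVP, M06-2X/6-31G(d)//B3LYP-D3(BJ)/def2-SVP raises the barrier, counted from the reactant at its lowest located minimum, by 3.1 kcal/mol, both in electronic energy in the gas phase.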